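In the step `C[C-:8](O)[NH+:6]=[CH2:5].C1[CH2:9][CH2:2]1>>C[C:8]1(O)[NH:6][CH2:5][CH2:2]C[CH2:9]1`, two bonds have to be made and one has to be broken: C8-C9 forms, C5-C2 forms, and C9-C2 breaks. The partners are `[CH2:5]=[NH+:6][C-:8](C)O` and `C1[CH2:9][CH2:2]1`. In the open-chain partner, C8 bears a methyl group and a hydroxyl group, carries the formal negative charge and is bonded to N6. N6 carries the formal positive charge and a hydrogen, and it is doubly bonded to the methylene carbon C5. The other partner is a three-membered ring of carbon atoms. C9 and C2 are two of its atoms, and C9-C2 is the side of the ring that breaks. The third ring carbon carries none of the bonds that change.

The product `C[C:8]1(O)[CH2:9]C[CH2:2][CH2:5][NH:6]1` is a six-membered ring with one nitrogen and no formal charges. Reading round it from C8, one meets N6, C5, C2, the third carbon of the former small ring, C9, and then C8 again. C8 keeps its methyl and hydroxyl groups. The three carbons of the small ring thus end up as a chain that bridges C5 and C8.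

This leaves several matters open. Does the path run in one stage or in several? Where along it does the transition state lie, and how high does it stand? Do the three bonds change together, or one after the other?

The terms need fixing before any number enters. Throughout this discussion, barriers are counted from the complex of the two partners; unless something else is named they are given in electronic energy, in the gas phase, at B3LYP-D3(BJ)/def2-SVP. For the bonds, the charges are IAO charges and the bond orders are of Wiberg's kind, in the IAO basis. As for the shape of the path, the path runs in one stage.

The atoms to watch are the pairs C8 and C9, C5 and C2, and the ring bond between C9 and C2, at a point on the way to the saddle point. 26% into the stretch of the path in which the bonds change, the electronic energy at B3LYP-D3(BJ)/def2-SVP in the gas phase stands at 48.9 kcal/mol above the complex of the two partners; C8-C9 is 2.30 Å long (bond order 0.28), C5-C2 is 2.61 Å long (0.27), C9-C2 is 1.97 Å long (0.64).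

The next thing to look for is the saddle point itself. The transition state comes at 29% of the stretch of the path in which the bonds change, and judged by how far the bond changes have come, the transition state is early. The climb comes out as a barrier of 49.3 kcal/mol in electronic energy above the complex of the two partners at B3LYP-D3(BJ)/def2-SVP in the gas phase. Beside it stands a barrier of 52.9 kcal/mol in electronic energy above the complex of the two partners at ωB97M-V/def2-TZVP//B3LYP-D3(BJ)/def2-SVP in the gas phase.

The remaining question concerns the three bonds relative to one another. For the two that form, C8-C9 and C5-C2 are about equally far along at the transition state. The ring bond has its own mark on the path: C9-C2 reaches half of its change at 33% of the stretch of the path in which the bonds change. The new bonds have theirs: C8-C9 reaches half of its change at 38% of that stretch, and C5-C2 reaches half of its change at 40% of that stretch.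

Beyond the saddle point, the same three bonds are worth reading once more, in the closing part of the stretch. 98% into the stretch of the path in which the bonds change, the electronic energy at B3LYP-D3(BJ)/def2-SVP in the gas phase stands at 28.5 kcal/mol below the complex of the two partners; C8-C9 is 1.68 Å long (bond order 0.93), C5-C2 is 1.99 Å long (0.88), C9-C2 is 2.47 Å long (0.01). The point at 98% of that stretch is not the path's end: its energy stands 46.2 kcal/mol above the minimum at the product end of the path. For the step as a whole, the calculation gives a reaction energy of -74.7 kcal/mol in electronic energy between the minima at the two ends of the path at B3LYP-D3(BJ)/def2-SVP in the gas phase.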